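`N#CC[N:8]=[N+:6]=[N-:3].C[C:4](C)=[CH2:7]>>C[C:4]1(C)[N:8](CC#N)[N:6]=[N:3][CH2:7]1`

`N#CC[N:8]=[N+:6]=[N-:3].CCO[C:4](C)=[CH2:7]>>CCO[C@@:4]1(C)[N:8](CC#N)[N:6]=[N:3][CH2:7]1`

Read from left to right, both reactions drawn here are of one class: each is a 1,3-dipolar cycloaddition of an azide to an alkene.

The one change: the methyl member's alkene carries two methyl groups on C4, and in the ethoxy member one of those two is an ethoxy group, bonded to C4 through its oxygen. The other alkene carbon, C7, is a methylene end, double-bonded to C4. The partner in both reactions is the same azide, a chain of three nitrogens, N8, N6 and N3, with a cyanomethyl group on N8; N6 bears the formal positive charge and N3 the formal negative one. Two bonds form, in both reactions alike: N8-C4 and N3-C7. Nothing breaks as drawn. N8-N6 drops to a single bond, and C4-C7 drops to a single bond. The changed group sits directly on C4, an atom that gains a bond. Each product is a five-membered ring, running C4, N8, N6, N3, C7 and back to C4, with a double bond between N6 and N3 and the cyanomethyl group still on N8. In the methyl member's product C4 holds two methyl groups; in the ethoxy member's product it holds one methyl group and the ethoxy group, and it is drawn as a stereocentre.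

For either member a barrier is the height above the separated molecules; no lower barrier is named where the two lie within 1.0 kcal/mol; one set of geometries, from B3LYP-D3(BJ)/def2-SVP, serves both levels; all barriers here are electronic energies in the gas phase.

At B3LYP-D3(BJ)/def2-SVP the calculation gives 12.2 kcal/mol for the methyl member and 9.5 kcal/mol for the ethoxy member, a gap of 2.7 kcal/mol with the ethoxy member as the lower.

The methyl member comes to a barrier of 16.2 kcal/mol at B3LYP-D3(BJ)/def2-TZVP, the ethoxy member to one of 14.2 kcal/mol: the two lie 2.0 kcal/mol apart, and the ethoxy member has the lower barrier.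

The barriers move by +4.0 kcal/mol for the methyl member and by +4.7 kcal/mol for the ethoxy member between B3LYP-D3(BJ)/def2-SVP and B3LYP-D3(BJ)/def2-TZVP; taken as the ethoxy member's barrier less the methyl member's, the gap is -2.7 kcal/mol at B3LYP-D3(BJ)/def2-SVP and -2.0 kcal/mol at B3LYP-D3(BJ)/def2-TZVP, a move of 0.7 kcal/mol.

Taking the counted pairs of the class together, 490 pairs of 505 reactions, a single barrier moves by a median of 4.1 kcal/mol, the gap of a pair by a median of 0.5 kcal/mol, signs left aside; eight of ten gaps keep within 1.0 kcal/mol; 278 of the pairs have a gap that is called at B3LYP-D3(BJ)/def2-SVP: at B3LYP-D3(BJ)/def2-TZVP the order is kept in 234 of these, turned round in none and too close to call in 44; this pair is one of those counted.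

With a further pair of the class in view, the gap at B3LYP-D3(BJ)/def2-TZVP is usually found within 1.0 kcal/mol of the gap at B3LYP-D3(BJ)/def2-SVP; a barrier by itself moves by 4.1 kcal/mol in the median, at least twice as far as a gap (0.5 kcal/mol); the 1.0 kcal/mol comes from the spread of the gaps' moves and holds nothing of the error of either level.

This pair's own move of the gap, 0.7 kcal/mol, lies within the 1.0 kcal/mol of eight in ten; the ethoxy member has the lower barrier at B3LYP-D3(BJ)/def2-SVP and at B3LYP-D3(BJ)/def2-TZVP alike: the order holds.

How often such an estimate holds was counted on some computed cases of the class; for further cases it may hold less often.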